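Look at what is drawn: `CS/[CH:1]=[CH:3]/[CH:2]=[CH2:8].CO/[CH:4]=[CH:7]/C=O>>CO[C@@H:4]1[C@H:1](SC)[CH:3]=[CH:2][CH2:8][C@H:7]1C=O`. You see a methylthio group on C1, the end of the chain C1, C3, C2, C8, whose other end, C8, is a bare methylene end. On the second molecule a methoxy group sits on C4 and a formyl group on C7. The step drawn here, read from left to right, is a Diels-Alder reaction. Which bonds must change? Two bonds form, C1-C4 and C8-C7, and these close a ring of six atoms. C2-C3 rises to a double bond, while C3-C1, C8-C2 and C7-C4 each drop to a single bond. The path taken here is exo, with formyl as the reference group, and s-cis.

What should you look for before any calculation? The forecaster reasoned that the sulfur would raise the electron density at the diene terminus and that the aldehyde would draw density from C7. That pairing should lower the barrier, while the methoxy group on C4 should blunt the electrophilicity of the dienophile. The forecaster reasoned that two carbon-carbon pi bonds would give way to two sigma bonds, and that the step should be strongly exothermic.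

So how high is the climb? The level is ωB97M-V/def2-TZVP//B3LYP-D3(BJ)/def2-SVP in the gas phase, the energies are given in electronic energy and a barrier is counted from the separated molecules, unless something else is named. The calculation arrives at a 21.8 kcal/mol barrier in electronic energy above the separated molecules at ωB97M-V/def2-TZVP//B3LYP-D3(BJ)/def2-SVP in the gas phase. The blind forecast of 19.0 kcal/mol for the barrier in electronic energy above the separated molecules at ωB97M-V/def2-TZVP//B3LYP-D3(BJ)/def2-SVP in the gas phase proved 2.8 kcal/mol too low.

From where do you count, though? The two partners can first sit together as a complex. Starting there, the same saddle point stands at a 25.0 kcal/mol barrier in electronic energy above the complex of the two partners at ωB97M-V/def2-TZVP//B3LYP-D3(BJ)/def2-SVP in the gas phase. You can also ask how far apart the two zeros lie on the level of the geometries themselves. Counted from the complex of the two partners the barrier in electronic energy at B3LYP-D3(BJ)/def2-SVP in the gas phase is 6.7 kcal/mol higher than counted from the separated molecules. Keep basis-set superposition in mind: with a double-zeta basis, partners that sit close use each other's basis functions, so the complex and the saddle point both come out a few kcal/mol too low relative to the separated molecules.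

Now keep every structure as it is and change only the method of the energy. What happens to the barrier? With the saddle point and the minima on both sides kept as optimised at B3LYP-D3(BJ)/def2-SVP, the barrier in electronic energy above the separated molecules in the gas phase comes to 15.0 kcal/mol at B3LYP-D3(BJ)/def2-SVP, 17.7 kcal/mol at PBE0-D3(BJ)/def2-TZVP, 19.0 kcal/mol at ωB97X-D/def2-SVP, 24.7 kcal/mol at ωB97X-D/def2-TZVP and 21.8 kcal/mol at ωB97M-V/def2-TZVP. Take the shifts one at a time. Set against B3LYP-D3(BJ)/def2-SVP, PBE0-D3(BJ)/def2-TZVP//B3LYP-D3(BJ)/def2-SVP raises the barrier, counted from the separated molecules, by 2.7 kcal/mol; both barriers are in electronic energy in the gas phase. Set against B3LYP-D3(BJ)/def2-SVP, ωB97X-D/def2-SVP//B3LYP-D3(BJ)/def2-SVP raises the barrier, counted from the separated molecules, by 4.0 kcal/mol; both barriers are in electronic energy in the gas phase. Set against B3LYP-D3(BJ)/def2-SVP, ωB97X-D/def2-TZVP//B3LYP-D3(BJ)/def2-SVP raises the barrier, counted from the separated molecules, by 9.7 kcal/mol; both barriers are in electronic energy in the gas phase.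

Last comes the medium. What does a continuum around the molecules do to the number? Going from the gas phase to a conductor-like polarizable continuum model of toluene at B3LYP-D3(BJ)/def2-SVP, in electronic energy, raises the barrier, counted from the separated molecules, by 2.2 kcal/mol; going from the gas phase to the SMD (solvation model based on density) continuum model of toluene at B3LYP-D3(BJ)/def2-SVP, in electronic energy, raises the barrier, counted from the separated molecules, by 2.5 kcal/mol. The other solvent comes with the same two models: going from the gas phase to a conductor-like polarizable continuum model of acetonitrile at B3LYP-D3(BJ)/def2-SVP, in electronic energy, raises the barrier, counted from the separated molecules, by 4.1 kcal/mol; going from the gas phase to the SMD (solvation model based on density) continuum model of acetonitrile at B3LYP-D3(BJ)/def2-SVP, in electronic energy, raises the barrier, counted from the separated molecules, by 4.0 kcal/mol.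

Where does the step lead? The path ends with a reaction energy of -30.9 kcal/mol in electronic energy between the minima at the two ends of the path at ωB97M-V/def2-TZVP//B3LYP-D3(BJ)/def2-SVP in the gas phase. The geometries' own method gives a reaction energy of -24.8 kcal/mol in electronic energy between the minima at the two ends of the path at B3LYP-D3(BJ)/def2-SVP in the gas phase. The two sides show a reaction energy of -36.5 kcal/mol in electronic energy between the separate, relaxed molecules of the two sides at ωB97M-V/def2-TZVP//B3LYP-D3(BJ)/def2-SVP in the gas phase. The blind forecast of -36.0 kcal/mol for the reaction energy in electronic energy between the separate, relaxed molecules of the two sides at ωB97M-V/def2-TZVP//B3LYP-D3(BJ)/def2-SVP in the gas phase proved 0.5 kcal/mol too high, which counts as a hit.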